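How much does the barrier of this step differ when the same structures are taken to other levels of theory?

Let us begin with the drawing, `COC[C:6](C(=O)OC)=[CH2:9].C[C:5](=[O:7])[O:1][OH:10]>>COC[C@:6]1(C(=O)OC)[CH2:9][O:10]1.C[C:5]([OH:7])=[O:1]`. On the alkene, C6 carries the ester group and a methoxymethyl group, and C9 is a methylene end. On the other partner, O10 carries H10 and is bonded to O1, O1 sits on C5, and C5 also has a double bond to O7.

As drawn, from left to right, this step is an epoxidation of an alkene by a peracid (the Prilezhaev reaction).

Reading across the arrow, C9-O10 and C6-O10 form, which gives the drawn three-membered ring of C6, C9 and O10. O10-O1 and O10-H10 break, and H10-O7 forms. C9-C6 drops to a single bond, O1-C5 rises to a double bond, and C5-O7 drops to a single bond.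

The saddle point and the minima on both sides were optimised at B3LYP-D3(BJ)/def2-SVP. Every other level here is a single point on those structures. Energies are given in electronic energy at B3LYP-D3(BJ)/def2-SVP in the gas phase and a barrier is counted from the separated molecules, unless something else is named.

Two questions are open. What does each other level do to the barrier, and how high does the barrier stand at each one?

Start with the two levels whose names begin like that of the geometry's own level. With B3LYP-D3(BJ)/def2-SVP as the reference, B3LYP/6-31G(d)//B3LYP-D3(BJ)/def2-SVP gives a barrier, counted from the separated molecules, that is 4.3 kcal/mol higher, in electronic energy in the gas phase. Next, with B3LYP-D3(BJ)/def2-SVP as the reference, B3LYP-D3(BJ)/6-31G(d)//B3LYP-D3(BJ)/def2-SVP moves the barrier, counted from the separated molecules, by no more than 1.0 kcal/mol, in electronic energy in the gas phase: the two values count as about the same.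

The remaining three levels share one functional name and differ in basis set. With B3LYP-D3(BJ)/def2-SVP as the reference, M06-2X/6-31G(d)//B3LYP-D3(BJ)/def2-SVP gives a barrier, counted from the separated molecules, that is 13.9 kcal/mol higher, in electronic energy in the gas phase. Then, with B3LYP-D3(BJ)/def2-SVP as the reference, M06-2X/6-311+G(d,p)//B3LYP-D3(BJ)/def2-SVP gives a barrier, counted from the separated molecules, that is 14.3 kcal/mol higher, in electronic energy in the gas phase. For the last of the three, with B3LYP-D3(BJ)/def2-SVP as the reference, M06-2X/def2-TZVP//B3LYP-D3(BJ)/def2-SVP gives a barrier, counted from the separated molecules, that is 17.0 kcal/mol higher, in electronic energy in the gas phase.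

And the barriers themselves, taken in the same order? The reference carries an 11.7 kcal/mol barrier in electronic energy above the separated molecules at B3LYP-D3(BJ)/def2-SVP in the gas phase. The computed series goes on with a 16.0 kcal/mol barrier in electronic energy above the separated molecules at B3LYP/6-31G(d)//B3LYP-D3(BJ)/def2-SVP in the gas phase. Then comes a 10.7 kcal/mol barrier in electronic energy above the separated molecules at B3LYP-D3(BJ)/6-31G(d)//B3LYP-D3(BJ)/def2-SVP in the gas phase. The calculation goes on to a 25.6 kcal/mol barrier in electronic energy above the separated molecules at M06-2X/6-31G(d)//B3LYP-D3(BJ)/def2-SVP in the gas phase. Next stands a 26.0 kcal/mol barrier in electronic energy above the separated molecules at M06-2X/6-311+G(d,p)//B3LYP-D3(BJ)/def2-SVP in the gas phase. The series closes with a 28.7 kcal/mol barrier in electronic energy above the separated molecules at M06-2X/def2-TZVP//B3LYP-D3(BJ)/def2-SVP in the gas phase.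

What about the whole step, from the two reactants to `COC[C@]1(C(=O)OC)CO1` and `CC(=O)O`? Here the reference carries a reaction energy that comes to -44.5 kcal/mol in electronic energy between the separate, relaxed molecules of the two sides at B3LYP-D3(BJ)/def2-SVP in the gas phase. In the same order of levels, the calculation continues with a reaction energy that comes to -42.7 kcal/mol in electronic energy between the separate, relaxed molecules of the two sides at B3LYP/6-31G(d)//B3LYP-D3(BJ)/def2-SVP in the gas phase. Then comes a reaction energy that comes to -42.7 kcal/mol in electronic energy between the separate, relaxed molecules of the two sides at B3LYP-D3(BJ)/6-31G(d)//B3LYP-D3(BJ)/def2-SVP in the gas phase. The other functional name opens with a reaction energy that comes to -51.0 kcal/mol in electronic energy between the separate, relaxed molecules of the two sides at M06-2X/6-31G(d)//B3LYP-D3(BJ)/def2-SVP in the gas phase. Next stands a reaction energy that comes to -51.9 kcal/mol in electronic energy between the separate, relaxed molecules of the two sides at M06-2X/6-311+G(d,p)//B3LYP-D3(BJ)/def2-SVP in the gas phase. The series closes with a reaction energy that comes to -50.1 kcal/mol in electronic energy between the separate, relaxed molecules of the two sides at M06-2X/def2-TZVP//B3LYP-D3(BJ)/def2-SVP in the gas phase. Outside that comparison, ωB97M-V/def2-TZVP, which benchmarks usually find more accurate, gives this step a barrier of 24.6 kcal/mol on the same geometries. ωB97M-V/def2-TZVP also gives this step a reaction energy of -46.9 kcal/mol, though there it is not clearly the better level.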